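In the step `CC[C@H:5]([CH2:3]C(F)(F)F)[N+:9](C)(C)[O-:4]>>CC/[CH:5]=[CH:3]/C(F)(F)F.C[N:9](C)[OH:4]`, C5 of the reactant bears an ethyl group, one hydrogen and N9, and the neighbouring C3 bears the trifluoromethyl group, H3 and one further hydrogen. The reactant is an amine oxide, neutral overall: N9 carries two methyl groups, O4 and a formal positive charge, and O4 carries a formal negative charge. C5 is a stereocentre. As drawn, from left to right, this step is a Cope elimination.

The product side holds two neutral molecules. One is the alkene `CC/[CH:5]=[CH:3]/C(F)(F)F`, in which C3 and C5 each bear one hydrogen, and the trifluoromethyl group on C3 and the ethyl group on C5 stand trans across the double bond. The other is dimethylhydroxylamine, `C[N:9](C)[OH:4]`, in which O4 bears the former H3 and neither N9 nor O4 has a formal charge. H3 passes from C3 to O4: H3-C3 breaks, and H3-O4 is the new bond. C5-N9 breaks as well, which separates the nitrogen and its oxygen from the carbon chain. C3-C5 rises to a double bond. C5 is no longer a stereocentre on the product side.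

Each reaction energy is taken between the separate, relaxed molecules of the two sides; both levels are run on one set of geometries, from B3LYP-D3(BJ)/def2-SVP; the comparison is of electronic energies in the gas phase. The reaction energy of this step is -2.7 kcal/mol at B3LYP/def2-SVP, 6.7 kcal/mol at B3LYP-D3(BJ)/def2-SVP; that is a shift of +9.4 kcal/mol; the two levels give the reaction energy opposite signs. Within the class, over 81 counted steps, the same change of level shifts the reaction energy by +8.3 kcal/mol in the median, by +6.8 kcal/mol to +10.5 kcal/mol in eight of ten; this step, not one of those counted, lies inside that span. With a further step of this class in hand, the reaction energy at B3LYP-D3(BJ)/def2-SVP is estimated as the one at B3LYP/def2-SVP plus 8.3 kcal/mol, with a margin of 2.2 kcal/mol, that span's farthest reach from its median; such a margin covers the move from one level to the other and says nothing of the error left at the second. For this step the rule yields -2.7 kcal/mol plus 8.3 kcal/mol, that is 5.6 kcal/mol; the calculation at B3LYP-D3(BJ)/def2-SVP has 6.7 kcal/mol, a gap of 1.1 kcal/mol, inside the margin; without the median shift the two values lie 9.4 kcal/mol apart.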